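The chain of three nitrogens in `COC(=O)[N-:4]/[N+:9](C)=[N:7]/C` carries an ester group on N4, which bears the formal negative charge. N9 bears the formal positive charge and a methyl group, and N7 carries a methyl group of its own. The alkyne `C1CC1[C:8]#[CH:2]` has a cyclopropyl group on C8 and a hydrogen on C2. What do these two molecules make? The step as drawn is `COC(=O)[N-:4]/[N+:9](C)=[N:7]/C.C1CC1[C:8]#[CH:2]>>COC(=O)[N:4]1[N:9](C)[N:7](C)[CH:2]=[C:8]1C1CC1`. As drawn, from left to right, this step is a 1,3-dipolar cycloaddition of an azimine to an alkyne.

Which bonds change? The bonds N7-C2 and N4-C8 form, N7-N9 drops to a single bond, and C2-C8 drops from a triple to a double bond. The product holds a ring of five atoms: N4, N9, N7, C2 and C8. Both methyl groups and the ester group stay on their nitrogens, and the cyclopropyl group stays on C8.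

How high should the climb be? The forecaster reasoned that the ester group would spread the negative charge of N4 into the carbonyl. It thought this would make that end less nucleophilic and raise the barrier somewhat. The forecaster judged the dipole still fairly reactive. The forecaster reasoned that the cyclopropyl group was only a mild donor and the alkyne weakly activated. It thought alkynes would be somewhat poorer partners than alkenes in this sort of step.

How far downhill should the step run? The forecaster reasoned that two carbon-nitrogen sigma bonds would be gained at the cost of one alkyne pi bond and the delocalization of the dipole. It expected the two adjacent nitrogen-nitrogen single bonds of the product ring to be weak. It thought this would limit the energy released. The forecaster expected a clearly downhill step all the same, since it judged the azimine a high-energy dipole and the new sigma bonds strong.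

What does the calculation say about the climb? What follows is electronic energy at ωB97M-V/def2-TZVP on geometries from B3LYP-D3(BJ)/def2-SVP in the gas phase wherever nothing else is named, with each barrier counted from the separated molecules. The step then has a barrier in electronic energy above the separated molecules at ωB97M-V/def2-TZVP//B3LYP-D3(BJ)/def2-SVP in the gas phase that comes to 11.9 kcal/mol. The blind forecast of 15.0 kcal/mol for the barrier in electronic energy above the separated molecules at ωB97M-V/def2-TZVP//B3LYP-D3(BJ)/def2-SVP in the gas phase was 3.1 kcal/mol too high.

From where else can the count start? A second starting point lies at the reactant end of the path, where the step has a barrier in electronic energy above the complex of the two partners at ωB97M-V/def2-TZVP//B3LYP-D3(BJ)/def2-SVP in the gas phase that comes to 21.0 kcal/mol. Counted from the complex of the two partners the barrier in electronic energy at B3LYP-D3(BJ)/def2-SVP in the gas phase is 11.6 kcal/mol higher than counted from the separated molecules. One caution: in a basis of this size each partner borrows the other's basis functions once the two are close, which lowers the complex and the transition state by a few kcal/mol against the separated molecules (basis-set superposition).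

What happens when the same geometries go to other levels? The barrier in electronic energy above the separated molecules in the gas phase, always with the saddle point and the minima on both sides as optimised at B3LYP-D3(BJ)/def2-SVP, comes to 5.9 kcal/mol at B3LYP-D3(BJ)/def2-SVP, 11.1 kcal/mol at B3LYP-D3(BJ)/def2-TZVP, 7.4 kcal/mol at M06-2X/6-31G(d), 14.5 kcal/mol at ωB97X-D/def2-TZVP and 11.9 kcal/mol at ωB97M-V/def2-TZVP. Set against the level of the geometries, in electronic energy in the gas phase, the change from B3LYP-D3(BJ)/def2-SVP to B3LYP-D3(BJ)/def2-TZVP//B3LYP-D3(BJ)/def2-SVP raises the barrier, counted from the separated molecules, by 5.2 kcal/mol. Against that same reference, in electronic energy in the gas phase, the change from B3LYP-D3(BJ)/def2-SVP to M06-2X/6-31G(d)//B3LYP-D3(BJ)/def2-SVP raises the barrier, counted from the separated molecules, by 1.5 kcal/mol. Again from that reference, in electronic energy in the gas phase, the change from B3LYP-D3(BJ)/def2-SVP to ωB97X-D/def2-TZVP//B3LYP-D3(BJ)/def2-SVP raises the barrier, counted from the separated molecules, by 8.6 kcal/mol.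

Where does the step lead? The path closes with a reaction energy in electronic energy between the minima at the two ends of the path at ωB97M-V/def2-TZVP//B3LYP-D3(BJ)/def2-SVP in the gas phase that comes to -46.5 kcal/mol. Its two ends also have a reaction energy in electronic energy between the minima at the two ends of the path at B3LYP-D3(BJ)/def2-SVP in the gas phase that comes to -45.8 kcal/mol. The two sides show a reaction energy in electronic energy between the separate, relaxed molecules of the two sides at ωB97M-V/def2-TZVP//B3LYP-D3(BJ)/def2-SVP in the gas phase that comes to -62.6 kcal/mol. The blind forecast of -42.0 kcal/mol for the reaction energy in electronic energy between the separate, relaxed molecules of the two sides at ωB97M-V/def2-TZVP//B3LYP-D3(BJ)/def2-SVP in the gas phase was 20.6 kcal/mol too high.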